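`C[Si](C)(C)c1cccc[c:6]1[O:1][C:2](C)=[S:3]`

Start at the reacting atoms: the ring carbon C6 has a trimethylsilyl group on its ring neighbour, and C2 carries a methyl group, as you can read from the step as drawn: `C[Si](C)(C)c1cccc[c:6]1[O:1][C:2](C)=[S:3]>>C[Si](C)(C)c1cccc[c:6]1[S:3][C:2](C)=[O:1]`. The step drawn here, read from left to right, is a 1,3 shift of an aryl group from oxygen to sulfur in O-aryl thiono compounds.

What is the molecule on the left, `C[C:2](=[S:3])[O:1][c:6]1ccccc1[Si](C)(C)C`? It is a thiono ester of ortho-trimethylsilylphenol: the ring carbon C6 is bonded to O1, O1 is bonded to C2, and C2 is double-bonded to S3. The silicon atom holds three methyl groups, and the other four ring carbons each hold a hydrogen. And the molecule on the right, `C[C:2](=[O:1])[S:3][c:6]1ccccc1[Si](C)(C)C`? It is a thiol ester, the acetyl derivative of ortho-trimethylsilylbenzenethiol: C6 is bonded to S3, S3 is bonded to C2, and C2 is double-bonded to O1.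

Which bond is new on the product side? C6-S3 forms. Which bond is gone? C6-O1 breaks. And what happens around C2? O1-C2 rises to a double bond, and C2-S3 drops to a single bond.

One set of geometries, optimised at B3LYP-D3(BJ)/def2-SVP, serves both levels; all energies are electronic energies in the gas phase; a reaction energy is the difference between the reactant and the product, each at its lowest located minimum. The reaction energy of this step is -9.0 kcal/mol at M06-2X/def2-TZVP, -10.3 kcal/mol at ωB97M-V/def2-TZVP; that is a shift of -1.3 kcal/mol. Within the class, over 253 counted steps, the shift has its median at -1.2 kcal/mol; -1.5 kcal/mol to -1.1 kcal/mol holds eight of ten; among those counted, this step lies inside that span. With a further step of this class in hand, the class's rule gives that step's reaction energy at ωB97M-V/def2-TZVP as the one at M06-2X/def2-TZVP less 1.2 kcal/mol; 0.3 kcal/mol is the margin, that span's farthest reach from its median; it is the shift's spread that the margin measures: how near either level comes to the true value is another matter. For this step the rule yields -9.0 kcal/mol less 1.2 kcal/mol, that is -10.2 kcal/mol; the calculation at ωB97M-V/def2-TZVP has -10.3 kcal/mol, a gap of 0.1 kcal/mol, inside the margin; without the median shift the two values lie 1.3 kcal/mol apart.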